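`C[C:7](=O)[N:4](C)/[C:6](C)=[N:8]/c1ccco1`

The bond to be made is C7-N8 and the bond to be broken is C7-N4, in this reaction: `C[C:7](=O)[N:4](C)/[C:6](C)=[N:8]/c1ccco1>>C[C:7](=O)[N:8](c1ccco1)/[C:6](C)=[N:4]/C`. The step drawn here, read from left to right, is a 1,3-shift of an acyl group between the two nitrogens of an amidine. The reactant is an amidine with C6 at its centre: C6 carries a methyl group, a double bond to N8 and a single bond to N4. N4 bears a methyl group and an acetyl group, and the carbonyl carbon of that acetyl group is C7, which also holds the carbonyl oxygen and a methyl group of its own. N8 bears a furan ring, attached through the ring carbon next to the ring oxygen. In the product the new C7-N8 bond places the acetyl group on N8, which now carries both the acetyl group and the furan ring. N4-C6 rises to a double bond, C6-N8 drops to a single bond, and N4 now bears its methyl group alone. Barriers from the reactant at its lowest located minimum, in electronic energy, in the gas phase, on geometries optimised at B3LYP-D3(BJ)/def2-SVP. 31.9 kcal/mol at B3LYP-D3(BJ)/def2-SVP, 31.1 kcal/mol at B3LYP-D3(BJ)/def2-TZVP: this step's barrier moves by -0.8 kcal/mol between the two. The 76 steps of its class computed alike show +0.2 kcal/mol in the median for that change, eight of ten between -0.5 kcal/mol and +1.0 kcal/mol: this step lies under the lower end of that span. In the median the class hardly moves, by +0.2 kcal/mol: what matters is the allowance; the barrier at B3LYP-D3(BJ)/def2-TZVP of a next step computed alike is estimated by its barrier at B3LYP-D3(BJ)/def2-SVP with the class's median added, give or take 0.8 kcal/mol: of the steps counted, eight of ten or more bear that out. With nothing added this step's barriers at B3LYP-D3(BJ)/def2-SVP and at B3LYP-D3(BJ)/def2-TZVP lie 0.8 kcal/mol apart; the class's median added gives a sum of 32.1 kcal/mol, 1.0 kcal/mol away: outside the allowance; here the barrier at B3LYP-D3(BJ)/def2-SVP taken as it is lies nearer than the sum. This step is one of the 76 steps counted.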